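The case turns on two small molecules, each with its reacting atoms flanked by different groups. The diazo ester `COC(=O)[C:2](C)=[N+:6]=[N-:9]` carries a methyl group and an ester group on C2, and the diazo unit runs from C2 through N6 to the terminal N9. The alkyne `C[C:1]#[C:4]c1ncco1` has a methyl group on C1 and an oxazole ring, attached through the carbon between its nitrogen and oxygen, on C4. Any cycloaddition of these partners joins the two ends of the diazo unit to the two alkyne carbons, and the alkyne can be oriented in two ways.

Path 2 is drawn as `COC(=O)[C:2](C)=[N+:6]=[N-:9].C[C:1]#[C:4]c1ncco1>>COC(=O)[C@:2]1(C)[N:6]=[N:9][C:1](C)=[C:4]1c1ncco1`: C2-C4 forms and N9-C1 forms, which places the oxazole-bearing carbon next to C2. Path 1 is drawn as `COC(=O)[C:2](C)=[N+:6]=[N-:9].C[C:1]#[C:4]c1ncco1>>COC(=O)[C@@:2]1(C)[N:6]=[N:9][C:4](c2ncco2)=[C:1]1C`: C2-C1 forms and N9-C4 forms, which places the methyl-bearing carbon next to C2. Two bonds form on each path, and each product has a ring of five atoms. In both products C2-N6 drops to a single bond, and the triple bond between C1 and C4 is drawn as a double bond within the new ring. C2 ends as a ring carbon bearing the methyl group and the ester group.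

From the structures alone one would expect the two orientations to be told apart by electronic matching. The forecaster reasoned that C2 would be the nucleophilic end of the diazo unit and that N9 would be the electrophilic end. It argued that C2 should add to C1, remote from the oxazole ring. The forecaster thought that charge or radical character would then build on C4 and that the ring would delocalize it. Path 2 would place that character on the methyl-bearing carbon, where it would be poorly stabilized. The forecaster also thought that the oxazole ring would be pressed against the substituted C2 on path 2. The forecaster expected that path 1 would have the lower barrier and that a clear gap would separate the two paths.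

Unless the sentence names something else, read every energy as electronic energy at ωB97M-V/def2-TZVP on geometries from B3LYP-D3(BJ)/def2-SVP in the gas phase and every barrier as measured from the complex of the two partners. On the order of the two barriers, the blind forecast that path 1 would have the lower barrier does not hold: the barrier in electronic energy above the complex of the two partners at ωB97M-V/def2-TZVP//B3LYP-D3(BJ)/def2-SVP in the gas phase on path 2, 23.6 kcal/mol, is lower than that on path 1, 25.8 kcal/mol. The blind forecast of 3.5 kcal/mol for the gap by which path 1 would lie below the other, both barriers taken in electronic energy above the complex of the two partners at ωB97M-V/def2-TZVP//B3LYP-D3(BJ)/def2-SVP in the gas phase, came out 5.7 kcal/mol too large.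

The two transition states can now be followed. Each is s-trans, with the oxygen of the carbonyl group on C2 on the side of its bond to C2 away from the double bond C2-N6, and in each the reacting atoms form a ring of five atoms. The bond orders are of Wiberg's kind, in the IAO basis and the charges are IAO charges, at B3LYP-D3(BJ)/def2-SVP. C2-C4 has covered 27% of the way to its product bond order at the transition state of path 2, and N9-C1 has covered 30% of the way to its product bond order. Across the fork, C2-C1 has covered 28% of the way to its product bond order at the transition state of path 1, and N9-C4 has covered 25% of the way to its product bond order. The transition state is early in both paths.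

Path 2 is favoured over path 1, of the paths computed. Put as a gap, the barrier in electronic energy above the complex of the two partners at ωB97M-V/def2-TZVP//B3LYP-D3(BJ)/def2-SVP in the gas phase of path 1 lies 2.2 kcal/mol above that of path 2. For the two products, the reaction energy in electronic energy between the minima at the two ends of the path at ωB97M-V/def2-TZVP//B3LYP-D3(BJ)/def2-SVP in the gas phase on path 1, -43.1 kcal/mol, is higher than that on path 2, -46.6 kcal/mol.

What separates the two saddle points can be asked atom by atom. Path 2 shows C2 with a charge of 0.00 e at the transition state of path 2, C4 with a charge of -0.11 e and C1 with a charge of 0.00 e. Path 1 shows C2 with a charge of -0.02 e at the transition state of path 1, C4 with a charge of -0.12 e and C1 with a charge of -0.02 e. At the terminal nitrogen, the charge on N9 at the transition state of path 2, -0.08 e, is more negative than that at the transition state of path 1, -0.04 e.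

One further pair of barriers remains for the reader to set beside those above. Path 2 has a barrier on path 2 of 23.0 kcal/mol in electronic energy above the complex of the two partners at B3LYP-D3(BJ)/def2-SVP in the gas phase. Path 1 has a barrier on path 1 of 25.1 kcal/mol in electronic energy above the complex of the two partners at B3LYP-D3(BJ)/def2-SVP in the gas phase.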